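`o1[cH:7][cH:9][cH:4][cH:2]1.CO/[CH:1]=[CH:3]/C#N`

The bonds that change lie in a ring of six reacting atoms at the saddle point, made up of C7, C9, C4 and C2 from the furan `c1ccoc1` and of C1 and C3 from the alkene `CO/[CH:1]=[CH:3]/C#N`, which carries a methoxy group on C1 and a cyano group on C3. Written with its labels, the step is `o1[cH:7][cH:9][cH:4][cH:2]1.CO/[CH:1]=[CH:3]/C#N>>CO[C@@H:1]1[C@@H:7]2O[C@@H:2]([CH:4]=[CH:9]2)[C@H:3]1C#N`. Two bonds form, C7-C1 and C2-C3. Within the furan, C7-C9 drops to a single bond and C4-C2 drops to a single bond, while C9-C4 rises to a double bond. In the alkene, C1-C3 drops to a single bond. The product `CO[C@H:1]1[C@H:3](C#N)[C@@H:2]2[CH:4]=[CH:9][C@H:7]1O2` keeps the furan oxygen as a bridge between C7 and C2. The saddle point treated here is the endo one.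

The saddle point and the minima on both sides were optimised at B3LYP-D3(BJ)/def2-SVP in the gas phase; each of the other levels enters as a single point on those structures. A review that quotes one barrier for this cycloaddition quotes a barrier at one level. How does the number differ when the level is exchanged and the structures are kept? And what does each level make of the reaction energy? A convention is needed at this point: unless something else is named, an energy here is an electronic energy at B3LYP-D3(BJ)/def2-SVP in the gas phase, and a barrier is counted from the separated molecules.

The shifts come first, taken one level at a time. In electronic energy in the gas phase, the change from B3LYP-D3(BJ)/def2-SVP to M06-2X/6-31G(d)//B3LYP-D3(BJ)/def2-SVP moves the barrier, counted from the separated molecules, by 0.9 kcal/mol, which counts as about the same. Next, in electronic energy in the gas phase, the change from B3LYP-D3(BJ)/def2-SVP to PBE0-D3(BJ)/def2-SVP//B3LYP-D3(BJ)/def2-SVP lowers the barrier, counted from the separated molecules, by 3.8 kcal/mol. With the remaining level, in electronic energy in the gas phase, the change from B3LYP-D3(BJ)/def2-SVP to PBE0-D3(BJ)/def2-TZVP//B3LYP-D3(BJ)/def2-SVP moves the barrier, counted from the separated molecules, by 1.0 kcal/mol, which counts as about the same.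

The barriers themselves can then be set side by side in the same order: keeping the structures of the saddle point and of the minima on both sides as B3LYP-D3(BJ)/def2-SVP gave them, the barrier in electronic energy above the separated molecules in the gas phase is 24.9 kcal/mol at B3LYP-D3(BJ)/def2-SVP, 24.1 kcal/mol at M06-2X/6-31G(d), 21.1 kcal/mol at PBE0-D3(BJ)/def2-SVP and 24.0 kcal/mol at PBE0-D3(BJ)/def2-TZVP.

The reaction energies are a separate matter. The geometry's own level yields a reaction energy of -1.0 kcal/mol in electronic energy between the separate, relaxed molecules of the two sides at B3LYP-D3(BJ)/def2-SVP in the gas phase. The first of the single points returns a reaction energy of -8.5 kcal/mol in electronic energy between the separate, relaxed molecules of the two sides at M06-2X/6-31G(d)//B3LYP-D3(BJ)/def2-SVP in the gas phase. The second comes out as a reaction energy of -9.4 kcal/mol in electronic energy between the separate, relaxed molecules of the two sides at PBE0-D3(BJ)/def2-SVP//B3LYP-D3(BJ)/def2-SVP in the gas phase. The series closes with a reaction energy of -7.4 kcal/mol in electronic energy between the separate, relaxed molecules of the two sides at PBE0-D3(BJ)/def2-TZVP//B3LYP-D3(BJ)/def2-SVP in the gas phase.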